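`C[C:6](F)=[C:3]=O.C1[CH:8]=[CH:2]1`

C6-C2, C3-C8, C6-C3 and C8-C2 are the bonds to watch in `C[C:6](F)=[C:3]=O.C1[CH:8]=[CH:2]1>>C[C@@:6]1(F)[C:3](=O)[C@H:8]2C[C@@H:2]12`. As drawn, from left to right, this step is a [2+2] cycloaddition of a ketene with an alkene to a cyclobutanone. On the left stands the ketene, a chain of C6, C3 and oxygen joined by two double bonds. C6 carries a fluorine and a methyl group. Its partner is cyclopropene, a ring of three carbons. C8 and C2 are the doubly bonded pair of that molecule, each bearing one hydrogen. C6-C2 is a new bond and C3-C8 is a new bond, so the ketene's C6 and C3 end up linked to the alkene's C2 and C8. C6-C3 drops to a single bond, and C8-C2 drops to a single bond. On the right stands one molecule, a bicycle in which a four-membered ring and a three-membered ring share a bond. In it C3 is a carbonyl carbon bonded to C6 and C8. The drawing gives C6, C8 and C2 each a defined configuration. The class is one in which two molecules become one; a reaction energy here is the product side's energy less the reactant side's, taken between the separate, relaxed molecules of the two sides; everything here is at B3LYP-D3(BJ)/def2-SVP in the gas phase, the geometries and harmonic frequencies too. A correction of +4.9 kcal/mol leads from this step's reaction energy of -67.2 kcal/mol in electronic energy to -62.3 kcal/mol with zero-point energy. The correction is a change in zero-point energy, the energy that every vibration keeps even at absolute zero: one molecule made from two has more vibrations than the two had together. Across all classes, over 22,029 computed steps in which two molecules become one (none larger than 28 non-hydrogen atoms), the middle one of the corrections is +4.5 kcal/mol; four in five stay between +3.4 kcal/mol and +5.6 kcal/mol; a step of an unknown class can go by this: add 4.5 kcal/mol to its electronic reaction energy, give or take 1.1 kcal/mol. That count is mostly of cycloadditions, though, and a whole class of any kind can lie outside its margin. Among 85 counted steps of this class the median correction is +4.1 kcal/mol; +3.5 kcal/mol to +5.0 kcal/mol holds four in five; the step told here stands inside that range. With the class known, add 4.1 kcal/mol to a further step's electronic reaction energy to get the one with zero-point energy, with a margin of 0.9 kcal/mol (how far that range reaches from its median); such a margin covers the correction alone and says nothing of how accurate either reaction energy is. Here the rule by the count of molecules yields -62.7 kcal/mol and the calculation -62.3 kcal/mol: a gap of 0.4 kcal/mol, inside that rule's margin of 1.1 kcal/mol. The class's rule on this step: -67.2 kcal/mol plus 4.1 kcal/mol gives -63.1 kcal/mol, 0.8 kcal/mol from the computed -62.3 kcal/mol, inside the class's margin of 0.9 kcal/mol; the nearer estimate is the coarser one.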